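`[H]/[O+:5]=[C-:9]\[CH:1](C(N)=O)[CH2:7]O`

Let us put the bookkeeping on the board. C7-C9 forms and C7-C1 breaks. That is the whole list of bonds that are made or lost as drawn, and both of them involve the same migrating carbon.

Here is the reactant with its labels, `[H]/[O+:5]=[C-:9]\[CH:1](C(N)=O)[CH2:7]O`, and here is the product, `NC(=O)/[CH:1]=[C:9](\[OH:5])[CH2:7]O`. In the reactant C1 carries three carbon substituents: the amide group, the hydroxymethyl carbon C7, and C9. C9 is drawn with a formal negative charge, and its neighbour O5, which bears a hydrogen, with a formal positive one. In the product C7 with its hydroxyl group is attached to C9, O5 is an ordinary hydroxyl oxygen on C9, and C1 keeps its hydrogen and the amide group. In the drawing C9-C1 rises to a double bond and C9-O5 drops to a single bond. So the hydroxymethyl group shifts from one carbon to the adjacent one, and the reacting atoms C1, C7 and C9 form a ring of three atoms at the transition state.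

What do we want to learn as we walk along the path? Where does the transition state lie in the stretch in which the bonds change? Do the changes come in a single sweep or in separate episodes? How high is the barrier, and where does the energy stand once C7 has arrived at C9?

Two conventions go on the board. On the side of the bonds, by bond order is meant the Wiberg bond order in the IAO basis. On the side of the energies, what follows is electronic energy at B3LYP-D3(BJ)/def2-SVP in the gas phase wherever nothing else is named, with each barrier counted from the minimum at the reactant end of the path.

We start at the reactant end and look at the two distances from C7, one to its present partner and one to its future partner. The calculation finds that at 2% of the stretch of the path in which the bonds change the electronic energy at B3LYP-D3(BJ)/def2-SVP in the gas phase is 6.4 kcal/mol above the minimum at the reactant end of the path, with C7-C9 at 2.31 Å (bond order 0.05), C7-C1 at 1.59 Å (0.91).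

From there we keep our eyes on the same triangle and ask how the change is distributed. Along the path the bonds change in one stage. For the individual bonds, C7-C1 reaches half of its change at 56% of the stretch of the path in which the bonds change, and C7-C9 reaches half of its change at 63% of that stretch.

Now the top of the path. In the computed profile the transition state comes at 59% of that stretch, and judged by how far the bond changes have come, the transition state is central. The height of that point comes out as a 32.2 kcal/mol barrier in electronic energy above the minimum at the reactant end of the path at B3LYP-D3(BJ)/def2-SVP in the gas phase. A single-point energy on the same geometries gives a 33.9 kcal/mol barrier in electronic energy above the minimum at the reactant end of the path at ωB97M-V/def2-TZVP//B3LYP-D3(BJ)/def2-SVP in the gas phase.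

What remains is the product end, where we look once again at C7 and its two carbon neighbours, and at the energy. There, at 98% of the stretch of the path in which the bonds change the electronic energy at B3LYP-D3(BJ)/def2-SVP in the gas phase is 2.3 kcal/mol below the minimum at the reactant end of the path, with C7-C9 at 1.62 Å (bond order 0.92), C7-C1 at 2.28 Å (0.04).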